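`N#C[C:8]1(C#N)[CH2:6][N:1]1c1ccccc1Cl>>N#C[C-:8](C#N)[N+:1](c1ccccc1Cl)=[CH2:6]`

`N#C[C:8]1(C#N)[CH2:6][N:1]1c1ccc(C(F)(F)F)cc1>>N#C[C-:8](C#N)[N+:1](c1ccc(C(F)(F)F)cc1)=[CH2:6]`

Each of the two reactions drawn here, read from left to right, is a ring opening of an aziridine to an azomethine ylide.

The part that reacts is the same in the 2-chlorophenyl member, drawn first, and the 4-(trifluoromethyl)phenyl member, drawn second. Each starting molecule is an aziridine, a three-membered ring of one nitrogen and two carbons. In that ring, N1 carries a substituted phenyl group, C6 is a methylene carbon with two hydrogens, and C8 carries two cyano groups. C6 and C8 are bonded to each other, and each is bonded to N1. In both reactions the ring bond C8-C6 breaks and N1-C6 rises to a double bond, while C8 stays attached to N1. The one group that changes is the phenyl group on N1. In the 2-chlorophenyl member, a chlorine stands on the benzene ring carbon next to the one bonded to N1. In the 4-(trifluoromethyl)phenyl member, a trifluoromethyl group stands on the ring carbon opposite the one bonded to N1. Either way, the phenyl group sits directly on N1, an atom of the new double bond and a neighbour of both atoms of the bond that breaks. Each product is an open-chain isomer of its starting material, with C6 as a methylene end doubly bonded to N1. N1 bears a formal positive charge, and C8, still holding both cyano groups, bears a formal negative charge.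

The two barriers have the same kind of zero: the reactant at its lowest located minimum; a gap is called only where it is larger than 1.0 kcal/mol; the energies at both levels rest on the geometries optimised at B3LYP-D3(BJ)/def2-SVP; the kind of energy and the medium stay the same throughout: electronic energy, in the gas phase.

At B3LYP-D3(BJ)/def2-SVP the barrier is 26.4 kcal/mol for the 2-chlorophenyl member and 25.0 kcal/mol for the 4-(trifluoromethyl)phenyl member: the 4-(trifluoromethyl)phenyl member has the lower barrier, by 1.4 kcal/mol.

The 2-chlorophenyl member's barrier stands at 26.8 kcal/mol and the 4-(trifluoromethyl)phenyl member's at 25.5 kcal/mol at B3LYP-D3(BJ)/def2-TZVP, a gap of 1.3 kcal/mol with the 4-(trifluoromethyl)phenyl member as the lower.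

With the change of level the 2-chlorophenyl member's barrier moves by +0.4 kcal/mol and the 4-(trifluoromethyl)phenyl member's by +0.5 kcal/mol; with its sign, as the 4-(trifluoromethyl)phenyl member's barrier less the 2-chlorophenyl member's, the gap reads -1.4 kcal/mol and then -1.3 kcal/mol: a move of 0.1 kcal/mol.

Over 90 counted pairs, made of 50 reactions of this class, a single barrier moves by a median of 0.6 kcal/mol, the gap of a pair by a median of 0.1 kcal/mol, signs left aside; eight of ten gaps stay within 0.1 kcal/mol; the order that is called at B3LYP-D3(BJ)/def2-SVP, in 16 pairs, stands at B3LYP-D3(BJ)/def2-TZVP in 14, is turned round in none and is too close to call in 2; this pair is one of those counted.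

Turning to a further pair of the class, the estimate of the gap at B3LYP-D3(BJ)/def2-TZVP is the gap at B3LYP-D3(BJ)/def2-SVP, to within 0.1 kcal/mol in eight cases of ten; a barrier by itself moves by 0.6 kcal/mol in the median, at least twice as far as a gap (0.1 kcal/mol); what is counted is what the change of level does to a pair's gap, not the error of either level.

The gap of this pair moves by 0.1 kcal/mol, which lies within the 0.1 kcal/mol that covers eight cases of ten; the order of the two holds, with the 4-(trifluoromethyl)phenyl member the lower at B3LYP-D3(BJ)/def2-SVP as at B3LYP-D3(BJ)/def2-TZVP.

How often such an estimate holds was counted on some computed cases of the class; for further cases it may hold less often.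

With the geometries unchanged, a better level, ωB97M-V/def2-TZVP, gives barriers of 34.7 kcal/mol for the 2-chlorophenyl member and 33.2 kcal/mol for the 4-(trifluoromethyl)phenyl member.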